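`[CH:5]#[N+:3][S-:6].CS[CH:8]=[CH2:1]>>CS[C@@H:8]1[S:6][N:3]=[CH:5][CH2:1]1`

`N#CC[C:5]#[N+:3][S-:6].CS[CH:8]=[CH2:1]>>CS[C@@H:8]1[S:6][N:3]=[C:5](CC#N)[CH2:1]1`

The two reactions shown share their class: either one, taken from left to right as drawn, is a 1,3-dipolar cycloaddition of a nitrile sulfide to an alkene.

The alkene partner is the same in the hydrogen member and the cyanomethyl member: a vinyl group with a methylthio group on C8 and a bare methylene end at C1. On each left-hand side it stands beside a separate nitrile sulfide, a chain of C5, N3 and S6, drawn with a triple bond from C5 to N3, a positive charge on N3 and a negative charge on S6. On each right-hand side stands one molecule: a five-membered ring of S6, N3, C5, C1 and C8, with no formal charges. In both reactions two bonds form, C5-C1 and S6-C8, and no pair of atoms loses its bond outright. C1-C8 drops to a single bond. C5-N3 is drawn triple on the left-hand side and double on the right-hand side. One group is changed: the hydrogen member has a hydrogen on C5, the cyanomethyl member a cyanomethyl group there. On the left-hand side that group sits on the carbon end of the nitrile sulfide, on the right-hand side on the ring carbon, in both cases directly on C5, an atom whose bonds change. The cyano group stands one carbon away from C5.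

The four numbers rest on the structures optimised at B3LYP-D3(BJ)/def2-SVP; only the level changes; the reaction energies stay electronic and in the gas phase; either member's reaction energy is a difference between the separate, relaxed molecules of the two sides: right-hand side less left-hand side; reaction energies are ranked with their signs, the more negative being the lower, and not ranked at 1.0 kcal/mol or less apart.

For the reaction energy at B3LYP/def2-SVP the calculation returns -40.3 kcal/mol for the hydrogen member and -43.3 kcal/mol for the cyanomethyl member; the two differ by 3.0 kcal/mol, with the cyanomethyl member the lower.

The hydrogen member has a reaction energy of -48.3 kcal/mol at B3LYP-D3(BJ)/def2-SVP, the cyanomethyl member one of -53.8 kcal/mol; the two differ by 5.5 kcal/mol, with the cyanomethyl member the lower.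

Subtracting the hydrogen member's reaction energy from the cyanomethyl member's gives the energy of a formal exchange: the cyanomethyl member's reaction forwards, the hydrogen member's backwards.

The shifts from B3LYP/def2-SVP to B3LYP-D3(BJ)/def2-SVP are -8.0 kcal/mol (the hydrogen member) and -10.5 kcal/mol (the cyanomethyl member); the difference reads -3.0 kcal/mol at B3LYP/def2-SVP and -5.5 kcal/mol at B3LYP-D3(BJ)/def2-SVP and so changes by 2.5 kcal/mol.

For 1,143 counted pairs from 638 reactions of the class, a reaction energy shifts by 10.1 kcal/mol in the median, a difference by 0.8 kcal/mol (sizes only); eight in ten differences change by 1.9 kcal/mol at most; a lower member is named at B3LYP/def2-SVP in 887 pairs; at B3LYP-D3(BJ)/def2-SVP that member stays lower in 799, gives way in 6, and the call is too close in 82; this pair was itself counted for the class.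

In the case of one more pair from this class, take the difference at B3LYP-D3(BJ)/def2-SVP to be its value at B3LYP/def2-SVP: within 1.9 kcal/mol of that value eight times out of ten; the lower member stays the lower in 799 of 887 pairs that can be ranked; a difference changes by 0.8 kcal/mol in the median, a reaction energy on its own shifts by 10.1 kcal/mol: at least twice as much; the 1.9 kcal/mol reflects how the differences scatter, not how accurate either level is.

This pair: a change of 2.5 kcal/mol in the difference, outside the 1.9 kcal/mol that covers eight pairs in ten; the cyanomethyl member stays the lower member, at B3LYP/def2-SVP and at B3LYP-D3(BJ)/def2-SVP.

How often such an estimate holds was counted on some computed cases of the class; for further cases it may hold less often.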